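How high is the barrier for this step, and what does its transition state look like: `[F-:3].CC(C)C[S@@+:9](C)[CH3:5]>>[F:3][CH3:5].CC(C)C[S:9]C`?

The forecaster's first thought was that the attack would fall on the methyl carbon C5 from the side opposite the sulfur S9. Before we follow that thought, let us be clear about what is drawn. As drawn, from left to right, this step is a bimolecular nucleophilic substitution at an onium salt by an anion. Partner A is `[F-:3]`, which bears F3, and partner B is `CC(C)C[S+:9](C)[CH3:5]`, which bears C5 and S9.

Read the structures with me, one atom at a time. Partner B holds three carbon groups on S9: two methyl groups and an isobutyl group. C5 is one of the two methyl carbons, and apart from S9 it bears hydrogens. The sulfur carries a formal positive charge, and partner A carries a formal negative charge. F3-C5 forms and C5-S9 breaks. The products, `CF` and `CSCC(C)C`, are both neutral as drawn.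

Now back to the forecaster, who had these drawings and no numbers. It reasoned that both partners would be well solvated in the polar continuum. The forecaster thought the complex of the two partners would be a shallower well than in vacuum. It argued that small partner A would pay a desolvation penalty as it bonds. That penalty should push the barrier up, and the forecaster settled on one figure for it.

The same reasoning went on to the saddle point. The forecaster expected the step to release energy. It pictured a hard nucleophile that must approach closely before it bonds well. It concluded that C5-S9 should be clearly stretched at the transition state and that F3-C5 should still stand well above its final value. The forecaster gave a figure for each of these two lengths. It judged that the transition state would be central.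

Let us turn to the calculation, taking the geometry to begin with. The path runs in one stage. The three atoms at the reacting centre form an angle F3-C5-S9 of 178° at the transition state.

What about the bond that breaks? The optimised reactant end has a C5-S9 distance of 1.81 Å at the reactant end of the path, and the saddle point has a C5-S9 distance of 2.29 Å at the transition state. The forecast of 2.20 Å for C5-S9 turned out 0.09 Å too short, which counts as a hit.

The bond that forms comes next. The path ends with an F3-C5 distance of 1.41 Å at the product end of the path, and the saddle point has an F3-C5 distance of 1.94 Å at the transition state. The forecast of 2.05 Å for F3-C5 turned out 0.11 Å too long, which counts as a hit.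

How do the frontier orbitals of the two partners face each other? The gap from the HOMO of partner A to the LUMO of partner B at B3LYP-D3(BJ)/ma-def2-SVP (with p functions on hydrogen), 6.8 eV, is smaller than the gap from the HOMO of partner B to the LUMO of partner A at B3LYP-D3(BJ)/ma-def2-SVP (with p functions on hydrogen), 13.4 eV.

Now we can ask for the cost of reaching that geometry. Unless something else is named, an energy here is an enthalpy at ωB97M-V/def2-TZVP on geometries from B3LYP-D3(BJ)/ma-def2-SVP (with p functions on hydrogen) in a conductor-like polarizable continuum model of acetonitrile and a barrier is counted from the complex of the two partners; the geometries were optimised in that medium too. One useful way in is to ask what each partner pays in distortion. The electronic distortion energy of partner B at B3LYP-D3(BJ)/ma-def2-SVP (with p functions on hydrogen) in a conductor-like polarizable continuum model of acetonitrile, 26.2 kcal/mol, is larger than that of partner A, 0.0 kcal/mol.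

The figure that answers your question needs its enthalpy and its starting point. The barrier in enthalpy above the complex of the two partners in a conductor-like polarizable continuum model of acetonitrile, always with the saddle point and the minima on both sides as optimised at B3LYP-D3(BJ)/ma-def2-SVP (with p functions on hydrogen), comes to 20.8 kcal/mol at B3LYP-D3(BJ)/ma-def2-SVP (with p functions on hydrogen), 21.1 kcal/mol at B3LYP-D3(BJ)/def2-TZVP, 23.2 kcal/mol at PBE0-D3(BJ)/def2-TZVP, 24.8 kcal/mol at ωB97X-D/def2-TZVP and 24.4 kcal/mol at ωB97M-V/def2-TZVP. The blind forecast of 15.0 kcal/mol for the barrier in enthalpy above the complex of the two partners at ωB97M-V/def2-TZVP//B3LYP-D3(BJ)/ma-def2-SVP (with p functions on hydrogen) in a conductor-like polarizable continuum model of acetonitrile turned out 9.4 kcal/mol too low.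

For the step as a whole, the calculation has a reaction energy that comes to -6.3 kcal/mol between the minima at the two ends of the path, in enthalpy at ωB97M-V/def2-TZVP//B3LYP-D3(BJ)/ma-def2-SVP (with p functions on hydrogen) in a conductor-like polarizable continuum model of acetonitrile.

That leaves the second half of your question, the look of the transition state. Bond orders are Wiberg bond orders in the IAO basis and charges are IAO charges, at B3LYP-D3(BJ)/ma-def2-SVP (with p functions on hydrogen). Take the sulfur, whose charges are S9 with a charge of 0.71 e at the reactant end of the path and S9 with a charge of 0.33 e at the transition state. The attacking atom shows F3 with a charge of -0.90 e at the reactant end of the path and F3 with a charge of -0.74 e at the transition state. The carbon between them shows C5 with a charge of -0.50 e at the reactant end of the path and C5 with a charge of -0.22 e at the transition state.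

The bonds themselves can be followed in the same way. The saddle point has F3-C5 with a bond order of 0.34 and C5-S9 with a bond order of 0.53. F3-C5 stands at 38% of its change in bond order, and C5-S9 stands at 47% of its change in bond order. The two forming and breaking bonds have made 42% of their change in bond order on average, with a synchronicity of 0.90 at the transition state. The blind forecast that the transition state would be central holds: this is a central transition state.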